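Student: How high is the barrier when `COC1CC1=O` opens to `C=CC(=O)OC`, and what does the saddle point look like?

Let me begin with what a forecaster had in hand and what was withheld. It saw the two drawn structures and the list of bonds that change, and nothing from the calculation. With labels the step is `C[O:8][CH:1]1[C:4](=O)[CH2:9]1>>C[O:8][C:4](=O)[CH:1]=[CH2:9]`. In the reactant C1, C4 and C9 make a three-membered ring; C4 carries the carbonyl oxygen and C1 carries the methoxy oxygen O8. In the product the ring is gone, O8 sits on C4 as part of a methyl ester, and C1 and C9 share a double bond. Between the two pictures C4-C9 breaks, C1-O8 breaks, and C4-O8 forms. The reacting atoms C1, C4, O8 and C9 form a ring of four atoms at the saddle point.

The forecaster reasoned that the lone pairs on O8 could bridge C1 and C4 while the carbonyl oxygen would take up electron density. It thought that C4 should therefore be well prepared to receive O8. The forecaster argued that the ring bond would give way easily and that the electrons left on C9 would be relayed into the new double bond with C1. The forecaster judged the product to be much more stable than the reactant, and it reasoned that all the changes would help one another. It therefore expected an early transition state. C4-C9 should be only somewhat stretched there, and C4-O8 should still be long compared with a finished ester bond. The forecaster concluded that the barrier should be moderate, since small-ring ketones were thought to open easily.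

The RGD1 data set reports no path followed from this saddle point at a DFT level; it assigned the saddle point to this reaction with a trained classifier. The saddle point and the energies are the set's: electronic energies at B3LYP-D3/TZVP in the gas phase, each side as the set optimised it. Ours, at B3LYP-D3(BJ)/def2-SVP on the set's geometries, are the bond orders (Wiberg, IAO basis) and the IAO charges. The direction told here is the opposite of the one that the set lists, and the barrier at the set's level is counted from the set's own energies of the saddle point and of the side told here as the reactant.

Take the geometry of the saddle point bond by bond. For the ring bond the optimised structure has a C4-C9 distance of 2.30 Å at the transition state; the forecast of 2.10 Å for C4-C9 came out 0.20 Å too short. For the new bond to oxygen it shows a C4-O8 distance of 2.27 Å, and here the forecast of 1.95 Å for C4-O8 came out 0.32 Å too short. The old bond of O8 completes the picture: C1-O8 at the transition state, 1.76 Å, is shorter than C4-O8, 2.27 Å.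

Next, how far has each bond come in bond order? On the two breaking bonds: C4-C9 has made 83% of its change in bond order at the transition state, and C1-O8 has made 54% of its change in bond order. For the forming bond, C4-O8 has made 11% of its change in bond order. Between the two ring carbons that stay bonded the calculation finds a C1-C9 bond order of 1.38. As an average, the three forming and breaking bonds have made 49% of their change in bond order on average. On the position of the saddle point, the blind forecast that the transition state would be early does not hold: the transition state is central.

Now the energies. The step as a whole comes with a reaction energy of -48.7 kcal/mol. The way back has a reverse barrier of 89.8 kcal/mol above the product. In the direction you asked about, the computed result is a barrier above the reactant that comes to 41.1 kcal/mol. The blind forecast of 28.0 kcal/mol for the barrier came out 13.1 kcal/mol too low.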